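Start with the drawing, `Cl[C:8][CH2:6]C1CCC1>>Cl/[CH:8]=[CH:6]\C1CCC1`: a chlorine sits on C8, and a cyclobutyl ring sits on the neighbouring carbon C6. As drawn, from left to right, this step is a 1,2-shift of hydrogen in a singlet carbene. On the left stands `Cl[C:8][CH2:6]C1CCC1`, a chlorocarbene: C8 is the carbene carbon and bears no hydrogen, and C6 is a methylene carbon that holds H6 and one further hydrogen. On the right stands `Cl/[CH:8]=[CH:6]\C1CCC1`, a vinyl chloride and an isomer of the carbene, with one hydrogen on each of the two alkene carbons. On the product side H6-C8 is the new bond, and H6-C6 is gone. C6-C8 rises to a double bond. The drawing puts the chlorine and the cyclobutyl ring on the same side of that double bond, so H6 and the hydrogen remaining on C6 share the other side. The geometries, the harmonic frequencies and the energies all come from one level, B3LYP-D3(BJ)/def2-SVP in the gas phase; for both reaction energies the reactant side's energy is taken off the product side's: a difference between the reactant and the product, each at its lowest located minimum; in this class one molecule becomes another; 298.15 K, every species an ideal gas at 1 atm. This step has an electronic reaction energy of -61.8 kcal/mol; in free energy it stands at -59.9 kcal/mol: a correction of +1.9 kcal/mol. The number of molecules stays the same, so translation and nearly all rotation carry over: the entropy term alone comes to +0.4 kcal/mol; the remaining +1.5 kcal/mol of the correction comes from zero-point energy and thermal enthalpy. Over all 14,077 computed steps in which one molecule becomes another, whatever their class, none larger than 26 non-hydrogen atoms, the corrections centre on a median of 0.0 kcal/mol, with four in five between -1.7 kcal/mol and +2.8 kcal/mol; where no class is known, nothing is added to the electronic reaction energy; keep a margin of 2.8 kcal/mol. Within the class, over 117 counted steps, the correction has its median at +1.7 kcal/mol; +0.3 kcal/mol to +2.8 kcal/mol holds four of five; this step's own correction lies inside that range. For a further step of the class: add 1.7 kcal/mol to its electronic reaction energy to obtain the one in free energy; margin 1.4 kcal/mol, as far as that range reaches from the median; what the margin covers is the correction's spread, not the error of a reaction energy. This step by the coarser rule: -61.8 kcal/mol unchanged, against -59.9 kcal/mol from the calculation, a gap of 1.9 kcal/mol, inside that rule's margin of 2.8 kcal/mol. Worked with the class's median, -61.8 kcal/mol plus 1.7 kcal/mol comes to -60.1 kcal/mol, 0.2 kcal/mol from the computed -59.9 kcal/mol, inside the class's margin of 1.4 kcal/mol; the nearer estimate is the class's.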